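The bonds that have to be made and broken carry their atom labels in the reaction `C[C:3](=[CH2:2])[NH:5][C:7](C)(C)[CH3:9]>>C/[C:3]([CH2:2][CH3:9])=[NH+:5]/[C-:7](C)C`. The steps of one class all share one pattern of changing bonds between the same elements; in this step a carbon-carbon bond forms, a carbon-carbon bond breaks, a carbon-nitrogen single bond becomes a double bond and a carbon-carbon double bond becomes a single bond; the members are steps that start from one molecule, taken from a public data set and computed anew. Membership goes by the changing bonds and by which of them share an atom, not by what else the molecule bears; the largest member has 9 non-hydrogen atoms. C9-C2 has to form and C7-C9 has to break, while C3-C2 drops to a single bond. The reactant is a secondary enamine with a carbon-carbon double bond between C2 and C3. C2 is the methylene end of that double bond, with two hydrogens and no carbon partner other than C3. C3 bears a methyl group and N5. N5 bears one hydrogen and links C3 to C7, the carbon of a tert-butyl group, which bears three methyl groups. C9 is one of those three methyl carbons. C7 and C2 stand at the two ends of the chain C2, C3, N5, C7, and C9 is the methyl carbon that changes partner between them. Reactant and product are isomers. New in the product is the C9-C2 bond, which makes C2 the methylene carbon of an ethyl group on C3. N5 now carries a formal positive charge and a double bond to C3. C7 now bears two methyl groups and a formal negative charge, and the molecule as a whole is neutral. Barriers from the minimum at the reactant end of the path, in electronic energy, in the gas phase, on geometries optimised at B3LYP-D3(BJ)/def2-SVP. Between B3LYP-D3(BJ)/def2-SVP and ωB97M-V/def2-TZVP this step's barrier moves by +7.5 kcal/mol: from 75.1 kcal/mol to 82.6 kcal/mol. Of its class 38 steps are computed alike: for them that move has a median of +5.1 kcal/mol, and eight of ten lie between +2.8 kcal/mol and +7.4 kcal/mol: this step lies over the upper end of that span. For a next step of this class computed alike, add the class's median to its barrier at B3LYP-D3(BJ)/def2-SVP and allow 2.3 kcal/mol either way for the barrier at ωB97M-V/def2-TZVP: eight of ten or more of the counted steps lay inside. Left as it stands, this step's 75.1 kcal/mol at B3LYP-D3(BJ)/def2-SVP lies 7.5 kcal/mol from its barrier at ωB97M-V/def2-TZVP; the sum with the median, 80.2 kcal/mol, is 2.4 kcal/mol off, outside the allowance. This step is itself among the 38 steps counted.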